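`C1CCCN(S(=O)(c2ccc(cc2)C(=O)Nc2[n:3][c:1]([c:2](s2)[CH2:6]CCC)-[c:8]2[c:4](C)ccc([cH:7]2)C)=O)C1`

A thiazole ring, five-membered with a sulfur and a nitrogen in it, is joined to a benzene ring by the single bond C1-C8, and that pair of rings is the heart of `C1CCCN(S(=O)(c2ccc(cc2)C(=O)Nc2[n:3][c:1]([c:2](s2)[CH2:6]CCC)-[c:8]2[c:4](C)ccc([cH:7]2)C)=O)C1`, case A. This benzene ring carries a pair of methyl groups, set para to each other. The thiazole holds a butyl chain and, on the carbon between its sulfur and N3, an amide nitrogen; the amide carbonyl leads on to a further benzene ring, and a sulfonyl group para on that ring ties in a piperidine through the piperidine nitrogen.

The other molecule, `Cc1n2[n:12][c:9](-[c:13]3[c:11]([CH3:10])cc(c[cH:15]3)OC)[n:14](c(=O)c2c(C(CC)CC)c1)CC`, case B, is built on a fused pair: a six-membered ring with a carbonyl and three nitrogens, sharing a nitrogen and a carbon with a five-membered ring. The single bond C13-C9 joins the six-membered ring to a benzene ring with a methoxy group para to the axis. The five-membered ring carries a methyl group and a branched pentyl group.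

OrbMol v2 (a neural network potential) produced both geometries and energies. Around each axis the same cast appears: a methyl group and a hydrogen on the benzene side, a bare ring nitrogen and a chain on the other side. What differs is the home of that chain, a carbon of a five-membered ring in case A and a nitrogen of a six-membered ring in case B. In each the step is a turn around the bond that joins two aromatic rings, by way of the flat form.

Take case A first. Of the four atoms beside the axis of case A, N3 is bare, C2 bears a methylene carbon, C7 bears a hydrogen and C4 bears a methyl group. At the transition state C2 of case A faces C7 and N3 faces C4. At the transition state the twist about C1-C8 of case A comes to 2°; it is about 65° in the form it leaves and about 60° in the form it reaches. At the saddle point, where C2 of case A meets C7, H6···H7 is down to 1.89 Å. The zero is the first minimum, with gas-phase electronic energy. That passage costs a 7.3 kcal/mol barrier for case A. Each barrier comes from one starting conformer only. The end minus the start of case A comes to 0.9 kcal/mol, and the two count as level. One way over the top was found in each molecule, and more may exist.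

Now turn to the fused system. Next to the axis of case B, C11 bears a methyl group, C15 bears a hydrogen, N14 bears a methylene carbon and N12 is bare. Going through the plane brings C11 of case B past N12 and C15 past N14. The twist of one ring against the other of case B is about 80° in the form it leaves, 11° in the transition state and about 75° in the form it reaches. The benzene ring sweeps through the plane of its partner here too, and the count comes to a barrier of 15.2 kcal/mol for case B. The potential mimics ωB97M-V in def2-TZVPD. The end minus the start of case B comes to 0.4 kcal/mol, and the two count as level. The barrier of case B is 7.9 kcal/mol higher than that of case A. Where C11 of case B passes N12, H10···N12 closes to 2.42 Å at the saddle point. These are different molecules, so a gap in barrier need not come from the axis alone.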